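An ethyl group, a methyl group, an acetyl group and a furan ring sit on or next to the reacting atoms of this amidine: `CC/[N:2]=[C:8](\c1ccoc1)[N:1](C)[C:5](C)=O>>CC[N:2](/[C:8](c1ccoc1)=[N:1]/C)[C:5](C)=O`. The step drawn here, read from left to right, is a 1,3-shift of an acyl group between the two nitrogens of an amidine. Take the reactant piece by piece, starting at the centre. C8 is the central carbon of the amidine, and it carries three groups of atoms: the furan ring, N2 through a double bond, and N1 through a single bond. The furan is a five-membered ring of four carbons and one oxygen. It is attached to C8 through a ring carbon that has one other ring carbon between it and the ring oxygen. N2 is the doubly bonded nitrogen, and its one further substituent is the ethyl group. N1 has three single bonds to carbon: to C8, to a methyl group and to C5. C5 is the carbonyl carbon of the acetyl group, so it bears a methyl group and a double bond to oxygen along with its bond to N1. Neither nitrogen carries a hydrogen. The two nitrogens also differ as drawn, with ethyl on N2 and methyl on N1, so the two ends of the amidine are distinct and the shift gives a different compound. Four bonds change, and every one of them touches C8 or C5. C5-N2 forms and C5-N1 breaks. N1-C8 rises to a double bond, and C8-N2 drops to a single bond. The furan ring, the ethyl group, the methyl group on N1 and the carbonyl group of C5 stay attached as they were. What is new in the product, `CC[N:2]([C:5](C)=O)/[C:8](=[N:1]/C)c1ccoc1`, is the acetyl group on N2, which now bears the ethyl group, C5 and C8, while N1 bears its methyl group and a double bond to C8. In this class one molecule passes through the saddle point; level, geometries and harmonic frequencies: B3LYP-D3(BJ)/def2-SVP; an ideal gas, 298.15 K, 1 atm; barriers count from the reactant at its lowest located minimum. From electronic to Gibbs free energy a barrier adds three changes: zero-point energy, thermal enthalpy, and entropy times minus the temperature. In electronic energy 29.1 kcal/mol, in free energy 28.2 kcal/mol: this reaction's correction comes to -0.9 kcal/mol. Four in five of 59 counted reactions of the class show a correction from -2.1 kcal/mol to -0.5 kcal/mol, median -1.3 kcal/mol; here it lies inside that range. Among these reactions a correction of -1.3 kcal/mol brought the electronic barrier to the one in free energy, within a margin of 0.8 kcal/mol, in at least four cases in five. Here: 27.8 kcal/mol with the median correction, 28.2 kcal/mol by the calculation: 0.4 kcal/mol apart, inside the margin.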